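We begin where the forecaster began, with two structures and an arrow. Here they are: `CC[N+:8](=[CH2:3])[O-:6].C[C:2](C)=[CH:5]CC#N>>CC[N:8]1[CH2:3][C:2](C)(C)[C@H:5](CC#N)[O:6]1`.

The step drawn here, read from left to right, is a 1,3-dipolar cycloaddition of a nitrone to an alkene.

Partner A is `[CH2:3]=[N+:8]([O-:6])CC`, which bears C3, O6 and N8, and partner B is `C[C:2](C)=[CH:5]CC#N`, which bears C2 and C5.

Let us read the drawing slowly, atom by atom, before anything else goes on the board. N8 carries the ethyl group, C3 and O6. It bears the formal positive charge, and O6 bears the formal negative one. C3 is a methylene end, drawn double to N8. On the other side, C2 carries two methyl groups, while C5 carries one hydrogen and the cyanomethyl group. Two bonds form, C3-C2 and O6-C5. C3-N8 drops to a single bond, and C2-C5 drops to a single bond as well. Walk round the product and the ring runs from N8 to C3, on to C2, on to C5, to O6 and back to N8, a ring of five atoms.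

Now let us follow the reasoning made from that drawing alone. The forecaster reasoned that C3 must reach a carbon that already carries two methyl groups. The forecaster judged this to be the harder way round for the pair. The forecaster judged the cyanomethyl group on C5 to be an ordinary alkyl branch with a weak inductive pull, and it expected that branch to do little to lower the barrier. So the forecaster expected a barrier noticeably above that of a simple nitrone with a monosubstituted alkene. The forecaster reasoned that the methyl groups would keep C3-C2 long at the saddle point, while O6-C5 at the carbon with one hydrogen would be the shorter of the two. The forecaster pictured both distances as still some way from final bond lengths. The forecaster concluded that the transition state would sit at a central position along the path.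

With that on the left of the board, we turn to the computed structures. The path has a single stage. The path we follow is the exo one, with a ring of five reacting atoms at the transition state. Let us take the two new contacts one at a time, beginning with the carbon-carbon one. The optimised structure has C3-C2 measuring 2.14 Å at the transition state. The forecast of 2.30 Å for C3-C2 was 0.16 Å too long. Next we put a ruler on the contact between oxygen and carbon, and there the structure has O6-C5 measuring 2.13 Å. The forecast of 2.10 Å for O6-C5 was 0.03 Å too short, which counts as a hit. Going on to the closed ring, the path ends with C3-C2 measuring 1.57 Å at the product end of the path and O6-C5 measuring 1.43 Å.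

We need energies from here on, so a word on how we count them. Energies are given in electronic energy at ωB97M-V/def2-TZVP//B3LYP-D3(BJ)/def2-SVP in the gas phase and a barrier is counted from the separated molecules, unless something else is named. Let us start with the frontier orbitals of the two partners, taken apart from each other. Partner A has the HOMO of partner A at -6.1 eV at B3LYP-D3(BJ)/def2-SVP and the LUMO of partner A at -0.7 eV at B3LYP-D3(BJ)/def2-SVP. Partner B has the HOMO of partner B at -7.1 eV at B3LYP-D3(BJ)/def2-SVP and the LUMO of partner B at -0.1 eV at B3LYP-D3(BJ)/def2-SVP. Which pairing of the two stands closer? The gap from the HOMO of partner B to the LUMO of partner A at B3LYP-D3(BJ)/def2-SVP, 6.4 eV, is larger than the gap from the HOMO of partner A to the LUMO of partner B at B3LYP-D3(BJ)/def2-SVP, 6.0 eV.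

How is the climb built up? We can pull the two partners apart at the saddle point and ask what each pays to take on its shape. The electronic distortion energy of partner A at B3LYP-D3(BJ)/def2-SVP in the gas phase, 15.5 kcal/mol, is larger than that of partner B, 11.2 kcal/mol. Then we let the two distorted partners feel each other again. The 15.5 kcal/mol of electronic energy to distort partner A, the 11.2 kcal/mol of electronic energy to distort partner B and the electronic interaction energy of -19.6 kcal/mol between them add up to the barrier of 7.1 kcal/mol in electronic energy above the separated molecules at B3LYP-D3(BJ)/def2-SVP in the gas phase.

Now the height of the barrier itself. Level after level on the same structures (the saddle point and the minima on both sides, from B3LYP-D3(BJ)/def2-SVP), the barrier in electronic energy above the separated molecules in the gas phase reads 7.1 kcal/mol at B3LYP-D3(BJ)/def2-SVP, 16.7 kcal/mol at B3LYP/6-31G(d), 11.1 kcal/mol at M06-2X/6-311+G(d,p), 8.7 kcal/mol at M06-2X/6-31G(d) and 12.7 kcal/mol at ωB97M-V/def2-TZVP. The blind forecast of 20.0 kcal/mol for the barrier in electronic energy above the separated molecules at ωB97M-V/def2-TZVP//B3LYP-D3(BJ)/def2-SVP in the gas phase was 7.3 kcal/mol too high.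

And what waits at the bottom on the far side, once the ring is closed? The whole step carries a -35.8 kcal/mol reaction energy between the separate, relaxed molecules of the two sides, in electronic energy at ωB97M-V/def2-TZVP//B3LYP-D3(BJ)/def2-SVP in the gas phase.

One question stays open on the board: where along the path does the saddle point sit? For that we go back to the bonds. By bond order is meant the Wiberg bond order in the IAO basis, by charge the IAO charge, at B3LYP-D3(BJ)/def2-SVP. The two new contacts show a C3-C2 bond order of 0.41 at the transition state and an O6-C5 bond order of 0.34. Around them, the three bonds of the old framework show a C3-N8 bond order of 1.35, a C2-C5 bond order of 1.45 and an N8-O6 bond order of 1.21. Now we set each new contact against its full change. C3-C2 stands at 43% of its change in bond order, and O6-C5 stands at 36% of its change in bond order. The two forming bonds have made 39% of their change in bond order on average. The blind forecast that the transition state would be central does not hold: the saddle point is early.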